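The bonds that have to be made and broken stand in the labels of `C[SiH:5](C)[CH2:2][C:8](C1CCCC1)=[O:7]>>C[SiH:5](C)[O:7][C:8](C1CCCC1)=[CH2:2]`: Si5-O7 is the bond to form, and Si5-C2 is the bond to break. The step drawn here, read from left to right, is a 1,3-shift of a silyl group from carbon to oxygen.

The reactant is a ketone. Its carbonyl carbon, C8, carries O7 by a double bond and has two further neighbours, C2 and a cyclopentyl group. The saturated ring of that group holds five carbon atoms and is attached through one of them. C2 is a methylene carbon with two hydrogens, and it stands between C8 and the silicon atom Si5. Beside C2, Si5 carries two methyl groups and one hydrogen, four single bonds in all. In the reactant O7 is bonded to C8 alone; it stands two bonds away from C2 and three bonds away from Si5. Reactant and product are isomers: no atom enters or leaves, and the silicon atom changes its partner from carbon to oxygen.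

Two further bonds change in the same step. C2-C8 rises to a double bond, and C8-O7 drops to a single bond.

The product is a silyl enol ether. Its new bonds are Si5-O7 and the double bond C2-C8. O7 now bridges Si5 and C8. C2 is now a terminal methylene carbon that bears its two hydrogens, and C8 bears the cyclopentyl group, the oxygen O7 and the double bond to C2. Si5 bears O7, its two methyl groups and its hydrogen.

Electronic energies in the gas phase, barriers from the reactant at its lowest located minimum; both levels on geometries from B3LYP-D3(BJ)/def2-SVP. From M06-2X/def2-TZVP to ωB97M-V/def2-TZVP this step's barrier goes from 31.1 kcal/mol to 30.4 kcal/mol: by -0.7 kcal/mol. That move has a median of -0.6 kcal/mol in its class (83 steps computed alike) and runs from -0.9 kcal/mol to -0.4 kcal/mol in eight of ten: this step lies inside that span. For a next step of this class computed alike: add the class's median to the barrier at M06-2X/def2-TZVP and allow for 0.3 kcal/mol: in eight of ten or more of these steps the sum lay that near the barrier at ωB97M-V/def2-TZVP. This step's own sum, 30.5 kcal/mol, misses its barrier at ωB97M-V/def2-TZVP by 0.1 kcal/mol: within the allowance; with nothing added the two barriers lie 0.7 kcal/mol apart; this step is one of the 83 steps counted.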